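Notes to self, reading straight off the drawing: `CC(C)(C)O[C:9]1=[CH:4][CH2:5][N:6]=[N:7][C@@H:8]1C>>CC(C)(C)O/[C:9](=[CH:8]/C)[CH:4]=[CH2:5].[N:7]#[N:6]`. C9 carries a tert-butoxy group through its oxygen and is joined by a ring double bond to C4, which bears one hydrogen. C8, the ring neighbour of C9 on the other side, bears a methyl group and one hydrogen, and it is a stereocentre. C5 is a methylene with two hydrogens and no other group, sitting between C4 and N6. The reactant is a six-membered ring of four carbons and two neighbouring nitrogens, with a double bond between the nitrogens. N6 and N7 are those nitrogens, and they are the atoms that leave. The ring opens at its two carbon-nitrogen bonds: C8-N7 breaks and C5-N6 breaks, and N6 and N7 depart as dinitrogen with a triple bond between them. In the open chain that stays behind, C8-C9 rises to a double bond, C4-C5 rises to a double bond, and C9-C4 drops to a single bond. This new diene has C5 as its methylene end and C8 as its methyl-bearing end.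

42 reactions that we have computed ourselves make up a card (the numbers of one class's reactions, counted together) of this reaction's class: each is, as drawn, a retro-Diels-Alder loss of dinitrogen from a 3,6-dihydropyridazine to a diene; without exception they start from a 3,6-dihydropyridazine with groups beside nitrogen and on the double bond; for each the path counted is the one that forms the new stereogenic double bond in the (E) form. All energies here are electronic, at ωB97M-V/def2-TZVP//B3LYP-D3(BJ)/def2-SVP in the gas phase, and a barrier is measured from the minimum at the reactant end of the path. The card's median barrier is 12.5 kcal/mol, and eight of ten of its barriers lie between 9.9 kcal/mol and 16.7 kcal/mol. With each member left out in turn, the median of the others misses its barrier by 2.3 kcal/mol on the mean and comes within two kcal/mol for 45% of them. Left out in its turn, this reaction is given 12.3 kcal/mol. 14.5 kcal/mol is the barrier from this reaction's own calculation. That lies inside the span of the card's middle eight tenths. By 2.2 kcal/mol the estimate is too low: a miss about as large as the card's mean error, 2.3 kcal/mol. For the two breaking bonds the card keeps two counts: one of the shorter and one of the longer in each reaction; at the saddle point, the shorter breaking bond (C5-N6 here) spans 1.66 Å to 1.85 Å over the card's middle eight tenths, is estimated at 1.76 Å and calculated at 1.84 Å; the longer breaking bond (C8-N7 here) spans 1.85 Å to 1.96 Å over the card's middle eight tenths, is estimated at 1.89 Å and calculated at 1.87 Å.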